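Bonds to account for in `COC(=O)C[c:4]1[n:5][n:1](C)[c:7](=O)[o:8]1>>COC(=O)C[C:4]#[N+:5][N-:1]C.O=[C:7]=[O:8]`: C4-O8 breaks and N1-C7 breaks. Nothing forms between atoms that started unbonded. Both broken bonds belong to one ring, and cutting it at these two places gives two separate molecules.

The reactant is a neutral five-membered ring with two carbons, two nitrogens and one oxygen in it. Its atoms run C4, N5, N1, C7, O8 and close back onto C4. C7 is a carbonyl carbon: besides its ring neighbours it carries a doubly bonded oxygen outside the ring. N1 carries a methyl group. C4 carries a methylene group, and that methylene leads on to a methyl ester. N5 and O8 carry no substituent.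

One product is carbon dioxide, made of C7, its carbonyl oxygen and O8, where C7-O8 rises to a double bond. The other is an open chain, neutral overall, in which C4 and N5 are triple-bonded. C4 now has just N5 and the methylene as neighbours. N5 bears a formal plus charge and N1, now two-coordinate, a formal minus charge.

A card (the numbers of one class's reactions, counted together) of this reaction's class rests on 34 reactions that we have computed ourselves; each is, as drawn, a loss of carbon dioxide from a 1,3,4-oxadiazol-2(3H)-one to a nitrile imine; without exception they start from a 3-methyl-1,3,4-oxadiazol-2-one with a group at position 5, a 3-ethyl-1,3,4-oxadiazol-2-one with a carbon group at position 5, a 5-methyl or 5-phenyl-1,3,4-oxadiazol-2-one with a group on nitrogen 3, or a 5-methyl-3-phenyl-1,3,4-oxadiazol-2-one with a group in the meta position. At ωB97M-V/def2-TZVP//B3LYP-D3(BJ)/def2-SVP in the gas phase, all energies are electronic; a barrier counts from the minimum at the reactant end of the path. The card's median barrier is 58.8 kcal/mol, and eight of ten of its barriers lie between 57.0 kcal/mol and 61.1 kcal/mol. The card checks itself: one member is left out and estimated by the median of the rest, and so each in turn; the mean miss is 1.6 kcal/mol, and for 79% of the members the estimate comes within two kcal/mol. The other members' median gives this reaction 58.8 kcal/mol. Computed, this reaction's barrier comes to 62.2 kcal/mol. Against the card's middle eight tenths this barrier lies over the span's upper end. Estimate and calculation lie 3.4 kcal/mol apart, the estimate too low; on the mean the card errs by 1.6 kcal/mol, so this miss is the larger. At the saddle point, for C4-O8 eight of ten of the card's reactions have 2.30 Å to 2.52 Å, the card estimates 2.47 Å, and the calculation gives 2.43 Å; for N1-C7 eight of ten of the card's reactions have 1.65 Å to 1.76 Å, the card estimates 1.67 Å, and the calculation gives 1.69 Å.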